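Student: when somebody quotes "the barrier" for this allylboration, which number do they mean?

Tutor: Begin with the two molecules as drawn, `CO[B:3](OC)[CH2:5][CH:6]=[CH2:2]` and `CC[CH:8]=[O:4]`. B3 carries two methoxy groups and the allyl chain through C5. The aldehyde carbon C8 carries an ethyl group and is doubly bonded to O4. On the way to `CC[C@@H:8]([CH2:2][CH:6]=[CH2:5])[O:4][B:3](OC)OC`, C2-C8 forms, B3-O4 forms, and C5-B3 breaks. The reacting atoms make a ring of six at the transition state, a chair.

From the structures alone, the forecaster reasoned that the methoxy groups feed lone-pair density into boron and so weaken its pull on the aldehyde oxygen. It expected this to push the climb upward, though an open aldehyde and an unsubstituted allyl group should add no further cost. For the energy balance, the forecaster argued that the new boron-oxygen bond would outweigh the lost boron-carbon bond, and that the new carbon-carbon bond should outweigh the lost carbonyl pi bond. The step was therefore expected to release energy.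

Now a convention is needed: what follows is electronic energy at ωB97M-V/def2-TZVP on geometries from B3LYP-D3(BJ)/def2-SVP in the gas phase wherever nothing else is named, with each barrier counted from the separated molecules. For the saddle point the calculation finds a 5.1 kcal/mol barrier in electronic energy above the separated molecules at ωB97M-V/def2-TZVP//B3LYP-D3(BJ)/def2-SVP in the gas phase. The blind forecast of 22.0 kcal/mol for the barrier in electronic energy above the separated molecules at ωB97M-V/def2-TZVP//B3LYP-D3(BJ)/def2-SVP in the gas phase lies 16.9 kcal/mol over the calculated value. The two sides of the reaction are separated by a reaction energy of -44.0 kcal/mol in electronic energy between the separate, relaxed molecules of the two sides at ωB97M-V/def2-TZVP//B3LYP-D3(BJ)/def2-SVP in the gas phase. On that balance, the blind forecast of -28.0 kcal/mol for the reaction energy in electronic energy between the separate, relaxed molecules of the two sides at ωB97M-V/def2-TZVP//B3LYP-D3(BJ)/def2-SVP in the gas phase lies 16.0 kcal/mol over the calculated value.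

That is one answer to your question; another starts the count elsewhere. The two partners form a complex on their way to the ring, and from there the same saddle point stands as an 11.2 kcal/mol barrier in electronic energy above the complex of the two partners at ωB97M-V/def2-TZVP//B3LYP-D3(BJ)/def2-SVP in the gas phase. At the level of the geometries, counted from the complex of the two partners the barrier in electronic energy at B3LYP-D3(BJ)/def2-SVP in the gas phase is 7.7 kcal/mol higher than counted from the separated molecules. Keep basis-set superposition in mind: with a double-zeta basis, partners that sit close use each other's basis functions, so the complex and the saddle point both come out a few kcal/mol too low relative to the separated molecules.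

Finally, keep the geometries and change the level. Side by side, the barrier in electronic energy above the separated molecules in the gas phase, always with the saddle point and the minima on both sides as optimised at B3LYP-D3(BJ)/def2-SVP, comes to 0.6 kcal/mol at B3LYP-D3(BJ)/def2-SVP, 8.9 kcal/mol at B3LYP/6-31G(d), 3.6 kcal/mol at M06-2X/6-311+G(d,p), 8.3 kcal/mol at ωB97X-D/def2-TZVP and 5.1 kcal/mol at ωB97M-V/def2-TZVP.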